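`[CH:2]#[N+:1][S-:9].C[C:4](C)=[CH:8]c1c(F)c(F)c(F)c(F)c1F`

Two bonds have to form, and this pair of molecules offers two ways to make them. In one, C2-C8 forms and S9-C4 forms. In the other, C2-C4 forms and S9-C8 forms. No bond breaks outright in either. C2-N1 is drawn triple in the reactant and double in the product, and C4-C8 drops to a single bond.

Let me look at the atoms. The three-atom molecule is `[CH:2]#[N+:1][S-:9]`. C2 carries a hydrogen, N1 stands in the middle with a formal plus charge, and S9 at the other end has a formal minus charge. The other molecule is `C[C:4](C)=[CH:8]c1c(F)c(F)c(F)c(F)c1F`. C4 bears two methyl groups. C8 bears one hydrogen and the pentafluorophenyl ring. The two ends of the chain are plainly different, and the two ends of the carbon-carbon double bond are too. That is the whole fork: which end goes to which.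

I write out both. If S9 takes C4, the methyl-bearing carbon ends up at sulfur: `[CH:2]#[N+:1][S-:9].C[C:4](C)=[CH:8]c1c(F)c(F)c(F)c(F)c1F>>C[C:4]1(C)[S:9][N:1]=[CH:2][C@@H:8]1c1c(F)c(F)c(F)c(F)c1F`. The new ring then runs C4, S9, N1, C2, C8. If C2 takes C4, the methyl-bearing carbon ends up at carbon: `[CH:2]#[N+:1][S-:9].C[C:4](C)=[CH:8]c1c(F)c(F)c(F)c(F)c1F>>C[C:4]1(C)[CH:2]=[N:1][S:9][C@@H:8]1c1c(F)c(F)c(F)c(F)c1F`. That ring runs C4, C2, N1, S9, C8. Each product is a five-membered ring holding one sulfur, one nitrogen and three carbons.

Now I list what is open. How long are the two new bonds at each transition state? How far has each one come? How high is each barrier? Does the gap between the barriers separate the two paths at all? Does the reaction energy tell the two products apart?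

I take the methyl-bearing carbon at sulfur path now. Here C2 reaches for C8, the carbon with the ring, and S9 reaches for C4, the carbon with the two methyl groups. The optimised structure has lengths of 2.23 Å for C2-C8 and 2.83 Å for S9-C4 at the transition state of the methyl-bearing carbon at sulfur path. Bond changes come next, and bond orders are Wiberg bond orders in the IAO basis, at B3LYP-D3(BJ)/def2-SVP. C2-C8 has made 29% of its change in bond order at the transition state of the methyl-bearing carbon at sulfur path, and S9-C4 has made 25% of its change in bond order.

Now I swap the ends and go to the methyl-bearing carbon at carbon path. C2 reaches for C4 here, and S9 reaches for C8. The computed structure shows lengths of 2.19 Å for C2-C4 and 2.89 Å for S9-C8 at the transition state of the methyl-bearing carbon at carbon path. C2-C4 has made 30% of its change in bond order, and S9-C8 has made 22% of its change in bond order.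

I have both structures in hand, and the energies are next. Barriers are counted from the separated molecules; unless something else is named they are given in electronic energy, in the gas phase, at ωB97M-V/def2-TZVP//B3LYP-D3(BJ)/def2-SVP. In the calculation, the barrier in electronic energy above the separated molecules at ωB97M-V/def2-TZVP//B3LYP-D3(BJ)/def2-SVP in the gas phase on the methyl-bearing carbon at carbon path, 11.8 kcal/mol, and that on the methyl-bearing carbon at sulfur path, 11.6 kcal/mol, are about the same.

What about the gap itself? The barrier in electronic energy above the separated molecules at ωB97M-V/def2-TZVP//B3LYP-D3(BJ)/def2-SVP in the gas phase of the methyl-bearing carbon at sulfur path and that of the methyl-bearing carbon at carbon path lie 0.2 kcal/mol apart, which counts as about the same. Can I name one path, then? The methyl-bearing carbon at sulfur path and the methyl-bearing carbon at carbon path lie too close to name a winner.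

I turn to the character of the two transition states. Where on the path do they stand? The transition state is early in both paths. And how do the two new bonds compare on the methyl-bearing carbon at sulfur path? C2-C8 and S9-C4 are about equally far along at the transition state of the methyl-bearing carbon at sulfur path.

Now the products. Both rings hold the same atoms, joined in a different order. Does the reaction energy tell them apart? The reaction energy in electronic energy between the separate, relaxed molecules of the two sides at ωB97M-V/def2-TZVP//B3LYP-D3(BJ)/def2-SVP in the gas phase on the methyl-bearing carbon at carbon path, -49.0 kcal/mol, and that on the methyl-bearing carbon at sulfur path, -49.6 kcal/mol, are about the same.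

One check remains, on the method that gave the geometries: the barrier in electronic energy above the separated molecules at B3LYP-D3(BJ)/def2-SVP in the gas phase on the methyl-bearing carbon at carbon path, 5.6 kcal/mol, and that on the methyl-bearing carbon at sulfur path, 6.0 kcal/mol, are about the same.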